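Let us begin with what the forecaster had in front of it: the structures of the two sides, the bonds that change, the level and the medium. It had no number from the calculation, neither an energy nor a distance. We write the step on the board as drawn: `[c:13]1([cH:1][cH:2][c:10]([O:8][CH2:12][CH:6]=[CH2:5])[cH:11][c:4]1C(F)(F)F)C1=CC[C@@]2([C@H](CC[C@@H]2C1)O)C>>[C@@H]12CC[C@@H]([C@]2(CC=C([C:13]2=[C:4](C(F)(F)F)[C@H:11]([C:10]([CH:2]=[CH:1]2)=[O:8])[CH2:5][CH:6]=[CH2:12])C1)C)O`. Read left to right, the step is the Claisen rearrangement of an allyl aryl ether.

Let us read the labels slowly. In the reactant, O8 bridges the ring carbon C10 and the methylene carbon C12 of the allyl chain, and C12 is joined through C6 to the far methylene carbon C5. C11 is a ring neighbour of C10 and carries a hydrogen. C4, on the other side of C11, carries the trifluoromethyl group. C13, across the ring from C10, carries the bicyclic unit with its hydroxyl group. As drawn, C5-C11 forms and C12-O8 breaks. In the product, O8 stands on C10 as a ketone oxygen, C11 carries a hydrogen and the allyl chain through C5, and the double bond of that chain lies between C6 and C12. C2-C1 and C13-C4 are double bonds of the ring in the product.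

What could one say from these drawings alone? The forecaster reasoned that the main cost would be disrupting the ring while C12-O8 stretched. It judged that this cost would govern the barrier. The forecaster expected the trifluoromethyl group on C4 to act in two ways. Its electron withdrawal should favour attack at C11 by helping the developing ketone ring. Its size should hinder the incoming C5. The forecaster expected these effects to nearly cancel, leaving a small net increase at most. For the transition state, the forecaster pictured a somewhat dissociative structure. It reasoned that the ring would resist, so that C12-O8 would be well stretched and C5-C11 would be long. The neighbouring trifluoromethyl group should keep C5-C11 long as well.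

Now we turn to the calculation. The energies and structures were computed with OrbMol v2, which is a neural network potential. Gas-phase electronic energy is meant, measured from the minimum on the reactant side, unless said otherwise.

The reactant faces a barrier that comes to 39.2 kcal/mol, and the blind guess of 36.0 kcal/mol for the barrier was 3.2 kcal/mol too low. The step as a whole carries an 11.8 kcal/mol reaction energy from the first minimum to the last. The path started from a single starting conformer.

Next we look at the transition state, one group of atoms at a time. GFN2-xTB gave the Wiberg bond orders. Around C10 we read an O8-C10 bond order of 1.44 in the transition structure, a C10-C11 bond order of 1.20 and a C10-C2 bond order of 1.18. The ring bonds at C4 show a C4-C11 bond order of 1.24 and a C13-C4 bond order of 1.52. At C1 we find a C2-C1 bond order of 1.62 and a C1-C13 bond order of 1.23. In the allyl chain the transition state has a C6-C12 bond order of 1.48 and a C5-C6 bond order of 1.45.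

Now the bond that breaks, C12-O8. The reactant has C12-O8 measuring 1.42 Å in the path's first minimum. The transition state has a C12-O8 bond order of 0.33 at the saddle point and C12-O8 at 2.06 Å at the saddle point. The guess of 2.20 Å for C12-O8 was 0.14 Å too long.

We come to the new bond, C5-C11. The product has C5-C11 at 1.56 Å at the path's product end. The transition state has a C5-C11 bond order of 0.36 at the transition state and C5-C11 at 2.14 Å at the transition state. On this distance, the forecast of 2.35 Å for C5-C11 turned out 0.21 Å too long. The potential was fitted to ωB97M-V with def2-TZVPD. To agree with DFT on steps of this kind, the energy of the saddle point was lowered by three tenths of a kcal/mol.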